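Both routes start from the same pair of molecules: `[CH:4]#[N+:9][S-:7]` and the alkene `CC(=O)O[CH:2]=[C:8](C)C`. In the three-atom chain, C4 carries one hydrogen, N9 stands in the middle with a formal plus charge, and S7 stands at the end with a formal minus charge. In the alkene, C2 carries one hydrogen and the oxygen of the acetoxy group, while C8 carries two methyl groups and no hydrogen. Both routes close a five-membered ring with sulfur and nitrogen side by side. On both, C8-C2 drops to a single bond, and C4-N9 is drawn triple in the chain and double in the ring. No hydrogen moves on either route.

The fork lies in how the ends pair up. The methyl-bearing carbon at carbon path runs `[CH:4]#[N+:9][S-:7].CC(=O)O[CH:2]=[C:8](C)C>>CC(=O)O[C@H:2]1[S:7][N:9]=[CH:4][C:8]1(C)C`: C4-C8 forms and S7-C2 forms. The methyl-bearing carbon at sulfur path runs `[CH:4]#[N+:9][S-:7].CC(=O)O[CH:2]=[C:8](C)C>>CC(=O)O[C@@H:2]1[CH:4]=[N:9][S:7][C:8]1(C)C`: C4-C2 forms and S7-C8 forms. The two rings are isomers, with the same atoms and different wiring. In `CC(=O)O[C@H:2]1[S:7][N:9]=[CH:4][C:8]1(C)C`, C2 holds oxygen and sulfur on one carbon, and C8 stands between C2 and C4. In `CC(=O)O[C@@H:2]1[CH:4]=[N:9][S:7][C:8]1(C)C`, C2 holds its oxygen and is joined to C4, and C8 holds sulfur beside its two methyl groups.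

Anyone planning this reaction has to know which ring to look for, and that leaves several open questions. How far has each new bond come at each transition state? How high is each barrier? Can the calculation separate the two routes at all? And what reaction energy does each route come to?

Start with the bonds, where bond orders are Wiberg bond orders in the IAO basis, at B3LYP-D3(BJ)/def2-SVP. In the calculation, C4-C8 stands at 30% of its change in bond order at the transition state of the methyl-bearing carbon at carbon path, and S7-C2 stands at 22% of its change in bond order. Turning to the other route, C4-C2 stands at 32% of its change in bond order at the transition state of the methyl-bearing carbon at sulfur path, and S7-C8 stands at 25% of its change in bond order. Set against the whole of each reaction, the transition state is early in both paths. Set side by side, the two paths are about the same in the mean share of their change in bond order that the two forming bonds have made and the synchronicity, all at the transition state.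

Now for the heights. Energies are given in electronic energy at ωB97M-V/def2-TZVP//B3LYP-D3(BJ)/def2-SVP in the gas phase, unless something else is named, and a barrier is counted from the separated molecules. As computed, the barrier in electronic energy above the separated molecules at ωB97M-V/def2-TZVP//B3LYP-D3(BJ)/def2-SVP in the gas phase on the methyl-bearing carbon at carbon path, 11.0 kcal/mol, and that on the methyl-bearing carbon at sulfur path, 11.3 kcal/mol, are about the same. Written as a gap, the barrier in electronic energy above the separated molecules at ωB97M-V/def2-TZVP//B3LYP-D3(BJ)/def2-SVP in the gas phase of the methyl-bearing carbon at sulfur path and that of the methyl-bearing carbon at carbon path lie 0.3 kcal/mol apart, which counts as about the same. On the choice between the two routes, the methyl-bearing carbon at carbon path and the methyl-bearing carbon at sulfur path lie too close to name a winner.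

The two rings themselves come next, and each route has its own reaction energy. Here the reaction energy in electronic energy between the separate, relaxed molecules of the two sides at ωB97M-V/def2-TZVP//B3LYP-D3(BJ)/def2-SVP in the gas phase on the methyl-bearing carbon at sulfur path, -51.1 kcal/mol, is higher than that on the methyl-bearing carbon at carbon path, -53.0 kcal/mol.

The same two barriers also come in a second version, from the method that gave the structures. For that version, the barrier in electronic energy above the separated molecules at B3LYP-D3(BJ)/def2-SVP in the gas phase on the methyl-bearing carbon at carbon path, 6.0 kcal/mol, and that on the methyl-bearing carbon at sulfur path, 6.5 kcal/mol, are about the same.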